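The ring of atoms in which the bonds change has six members, and the drawn step supplies all of them: `C1CO[B:3]([CH2:4][CH:1]=[CH2:5])O1.C[CH:8]=[O:6]>>C[C@@H:8]([CH2:5][CH:1]=[CH2:4])[O:6][B:3]1OCCO1`. The step drawn here, read from left to right, is an allylboration of an aldehyde. Read round the ring, the atoms run C4, B3, O6, C8, C5, C1 and back to C4. The left side holds two molecules. One is a boronic ester of ethylene glycol: B3 sits in a five-membered ring with two oxygens and two carbons, and it carries an allyl chain through C4, with C1 in the middle and the terminal methylene C5 at the end. The other is acetaldehyde, whose carbonyl carbon C8 bears a methyl group and a hydrogen, with O6 as its carbonyl oxygen. The right side holds one molecule, a borate ester in which O6 links B3 to C8. C8 is a stereocentre there, drawn as one enantiomer. Two bonds are new on the right, C5-C8 and B3-O6, and C4-B3 is gone. C1-C4 rises to a double bond, while C5-C1 and O6-C8 each drop to a single bond. The allyl chain is attached through C4 on the left and through C5 on the right, and C4 is the terminal methylene of the product. Everything here is at B3LYP-D3(BJ)/def2-SVP in the gas phase, the geometries and harmonic frequencies too; the two reaction energies told here are taken between the separate, relaxed molecules of the two sides, as the product side's energy less the reactant side's; throughout this class two molecules become one; 298.15 K, every species an ideal gas at 1 atm. This step's reaction energy is -43.6 kcal/mol in electronic energy and -25.6 kcal/mol in free energy: a correction of +18.0 kcal/mol. By itself the entropy term is +14.6 kcal/mol: of two molecules' translation and rotation only one molecule's is left in the product; zero-point energy and thermal enthalpy make up the other +3.4 kcal/mol of the correction. Across all classes, over 22,021 computed steps in which two molecules become one (none larger than 28 non-hydrogen atoms), the median of the corrections is +18.1 kcal/mol and four in five fall between +16.1 kcal/mol and +19.7 kcal/mol; without a class to go by, the estimate is the electronic reaction energy plus 18.1 kcal/mol, give or take 2.0 kcal/mol. The margin is too narrow for some kinds of joining, though, whose correction is only about 15 kcal/mol. The 98 steps counted for this class have their median correction at +16.9 kcal/mol, and four in five of the corrections lie between +15.9 kcal/mol and +18.5 kcal/mol; this step lies inside that range. The class's rule gives a further step's reaction energy in free energy as its electronic reaction energy plus 16.9 kcal/mol, give or take 1.6 kcal/mol, as far as that range reaches from the median; it is the correction's spread that the margin measures: how accurate the reaction energy is at this level is another matter. For this step the coarser estimate is -25.5 kcal/mol, the computed value -25.6 kcal/mol: 0.1 kcal/mol away, inside the coarser rule's margin of 2.0 kcal/mol. With the class's median instead, -43.6 kcal/mol plus 16.9 kcal/mol makes -26.7 kcal/mol, 1.1 kcal/mol away from the computed -25.6 kcal/mol, inside the class's margin of 1.6 kcal/mol; on this step the rule by the count of molecules is the closer of the two.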